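`CC(C)(C)O[C@:7]1(C)[CH:9]=[CH:5][C:4]1=O`

Notes to self on this one, structures before anything else. C7 is a ring carbon carrying a tert-butoxy group through its oxygen and a methyl group. C7 is bonded to C4, the carbonyl carbon, and to C9. C9 and C5 are the two alkene carbons, and C5 is bonded to C4. The ring of the reactant has four atoms, all of them carbon.

The step as drawn is `CC(C)(C)O[C@:7]1(C)[CH:9]=[CH:5][C:4]1=O>>CC(C)(C)O/[C:7](C)=[CH:9]/[CH:5]=[C:4]=O`.

As drawn, from left to right, this step is an electrocyclic ring opening of a cyclobutenone to a vinylketene.

C4-C7 breaks, C9-C7 rises to a double bond, C5-C9 drops to a single bond, and C4-C5 rises to a double bond.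

From the structures one would expect the oxygen on C7 to rotate outward, away from the ketene end. The forecaster reasoned that its lone pair would mix into the antibonding orbital of the breaking bond. That mixing should stabilise the transition state and put the barrier below that of an unsubstituted cyclobutenone. The opened ring and the conjugation of C7-C9 with the ketene should favour the product. The forecaster judged a ketene a less favourable group than a cyclic ketone. It expected these terms to largely cancel, with the product ending above the reactant.

Now the height of the barrier, with the convention for all of it: barriers are counted from the reactant at its lowest located minimum; unless something else is named they are given in electronic energy, in the gas phase, at ωB97M-V/def2-TZVP//B3LYP-D3(BJ)/def2-SVP. The calculation places the saddle point at a barrier of 25.8 kcal/mol in electronic energy above the reactant at its lowest located minimum at ωB97M-V/def2-TZVP//B3LYP-D3(BJ)/def2-SVP in the gas phase.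

The blind forecast of 24.0 kcal/mol for the barrier in electronic energy above the reactant at its lowest located minimum at ωB97M-V/def2-TZVP//B3LYP-D3(BJ)/def2-SVP in the gas phase came out 1.8 kcal/mol too low, which counts as a hit.

Next, the kinds of energy, one at a time. Zero-point energy brings a barrier of 24.3 kcal/mol in electronic energy with zero-point energy above the reactant at its lowest located minimum at ωB97M-V/def2-TZVP//B3LYP-D3(BJ)/def2-SVP in the gas phase. Then comes a barrier of 24.3 kcal/mol in enthalpy above the reactant at its lowest located minimum at ωB97M-V/def2-TZVP//B3LYP-D3(BJ)/def2-SVP in the gas phase. The next entry on the ladder is a barrier of 23.9 kcal/mol in free energy (harmonic, 1 atm) above the reactant at its lowest located minimum at ωB97M-V/def2-TZVP//B3LYP-D3(BJ)/def2-SVP in the gas phase.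

The low-mode treatment after Grimme places each vibration's entropy between that of a harmonic oscillator and that of a free rotor, closer to the rotor the softer the vibration, and it leaves zero-point energy and enthalpy harmonic. That treatment brings a barrier of 24.2 kcal/mol in free energy (low modes after Grimme, 1 atm) above the reactant at its lowest located minimum at ωB97M-V/def2-TZVP//B3LYP-D3(BJ)/def2-SVP in the gas phase. With the other standard state, the harmonic free energy stands at a barrier of 23.9 kcal/mol in free energy (harmonic, 1 M) above the reactant at its lowest located minimum at ωB97M-V/def2-TZVP//B3LYP-D3(BJ)/def2-SVP in the gas phase.

Now the same geometries under other functionals.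

With the saddle point and the minima on both sides kept as optimised at B3LYP-D3(BJ)/def2-SVP, the barrier in electronic energy above the reactant at its lowest located minimum in the gas phase comes to 22.0 kcal/mol at B3LYP-D3(BJ)/def2-SVP, 25.3 kcal/mol at M06-2X/6-311+G(d,p), 24.4 kcal/mol at PBE0-D3(BJ)/def2-SVP, 27.3 kcal/mol at ωB97X-D/def2-SVP and 25.8 kcal/mol at ωB97M-V/def2-TZVP.

Going from the gas phase to the SMD (solvation model based on density) continuum model of toluene at B3LYP-D3(BJ)/def2-SVP, in electronic energy, moves the barrier, counted from the reactant at its lowest located minimum, by 0.4 kcal/mol, which counts as about the same. Next, going from the gas phase to the SMD (solvation model based on density) continuum model of acetonitrile at B3LYP-D3(BJ)/def2-SVP, in electronic energy, moves the barrier, counted from the reactant at its lowest located minimum, by 0.5 kcal/mol, which counts as about the same.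

That leaves where the step leads. The step has a -3.6 kcal/mol reaction energy in electronic energy between the minima at the two ends of the path at ωB97M-V/def2-TZVP//B3LYP-D3(BJ)/def2-SVP in the gas phase. The calculation also yields a -4.1 kcal/mol reaction energy in electronic energy between the separate, relaxed molecules of the two sides at ωB97M-V/def2-TZVP//B3LYP-D3(BJ)/def2-SVP in the gas phase. As to the reaction energy, the blind forecast of 3.0 kcal/mol for the reaction energy in electronic energy between the separate, relaxed molecules of the two sides at ωB97M-V/def2-TZVP//B3LYP-D3(BJ)/def2-SVP in the gas phase came out 7.1 kcal/mol too high.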